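`CC(C)C/[C:4]([CH3:5])=[N:1]\[OH2+:3]`

Bonds made and broken in this step: C5-N1 forms, C5-C4 breaks, N1-O3 breaks. That is the whole step, written out as `CC(C)C/[C:4]([CH3:5])=[N:1]\[OH2+:3]>>CC(C)C[C:4]#[N+:1][CH3:5].[OH2:3]`.

Reading the reactant `CC(C)C/[C:4]([CH3:5])=[N:1]\[OH2+:3]` as drawn: C4 is double-bonded to N1 and carries two carbon groups, the methyl C5 and the isobutyl chain. N1 holds O3, and O3 is already protonated, so the positive charge sits formally on oxygen and the leaving group is a ready-made water molecule. In the products the methyl group is attached to N1, C4 keeps only the isobutyl chain, and water `O` is a separate molecule. The cation `[CH3:5][N+:1]#[C:4]CC(C)C` is drawn with the formal charge on N1, and C4-N1 rises to a triple bond. The isobutyl chain stays where it was on C4; nothing in it changes.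

So the methyl group walks from carbon to nitrogen while water departs from that same nitrogen. The saddle point and the minima on both sides were optimised at B3LYP-D3(BJ)/def2-SVP, in the gas phase. Every other level below is a single point on those geometries.

Questions for myself. How high is the barrier for this methyl shift at the geometry's own level? What do the other levels give for the same saddle point? How many kilocalories separate each of them from the geometry's own level?

Convention before any number: barriers are counted from the reactant at its lowest located minimum; unless something else is named they are given in electronic energy, in the gas phase, at B3LYP-D3(BJ)/def2-SVP.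

For the barrier across the whole set, with the saddle point and the minima on both sides kept as optimised at B3LYP-D3(BJ)/def2-SVP, the barrier in electronic energy above the reactant at its lowest located minimum in the gas phase comes to 12.2 kcal/mol at B3LYP-D3(BJ)/def2-SVP, 10.6 kcal/mol at B3LYP-D3(BJ)/6-31G(d), 7.6 kcal/mol at M06-2X/6-31G(d), 8.2 kcal/mol at PBE0-D3(BJ)/def2-TZVP, 4.9 kcal/mol at ωB97M-V/def2-TZVP and 5.7 kcal/mol at ωB97X-D/def2-TZVP.

Now the reaction energies, taken in the same order of levels. The geometry's own level has a reaction energy of -30.1 kcal/mol in electronic energy between the separate, relaxed molecules of the two sides at B3LYP-D3(BJ)/def2-SVP in the gas phase. With the other small basis set there is a reaction energy of -28.4 kcal/mol in electronic energy between the separate, relaxed molecules of the two sides at B3LYP-D3(BJ)/6-31G(d)//B3LYP-D3(BJ)/def2-SVP in the gas phase. Next comes a reaction energy of -31.6 kcal/mol in electronic energy between the separate, relaxed molecules of the two sides at M06-2X/6-31G(d)//B3LYP-D3(BJ)/def2-SVP in the gas phase. Then the three triple-zeta single points, beginning with a reaction energy of -34.3 kcal/mol in electronic energy between the separate, relaxed molecules of the two sides at PBE0-D3(BJ)/def2-TZVP//B3LYP-D3(BJ)/def2-SVP in the gas phase. After that I have a reaction energy of -35.5 kcal/mol in electronic energy between the separate, relaxed molecules of the two sides at ωB97M-V/def2-TZVP//B3LYP-D3(BJ)/def2-SVP in the gas phase. The remaining entry is a reaction energy of -37.6 kcal/mol in electronic energy between the separate, relaxed molecules of the two sides at ωB97X-D/def2-TZVP//B3LYP-D3(BJ)/def2-SVP in the gas phase.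

Finally the shifts in the barrier against the geometry's own level, same order again, one level per line so I can find them later. Going from B3LYP-D3(BJ)/def2-SVP to B3LYP-D3(BJ)/6-31G(d)//B3LYP-D3(BJ)/def2-SVP, in electronic energy in the gas phase, lowers the barrier, counted from the reactant at its lowest located minimum, by 1.7 kcal/mol. Going from B3LYP-D3(BJ)/def2-SVP to M06-2X/6-31G(d)//B3LYP-D3(BJ)/def2-SVP, in electronic energy in the gas phase, lowers the barrier, counted from the reactant at its lowest located minimum, by 4.7 kcal/mol. Going from B3LYP-D3(BJ)/def2-SVP to PBE0-D3(BJ)/def2-TZVP//B3LYP-D3(BJ)/def2-SVP, in electronic energy in the gas phase, lowers the barrier, counted from the reactant at its lowest located minimum, by 4.0 kcal/mol. Going from B3LYP-D3(BJ)/def2-SVP to ωB97M-V/def2-TZVP//B3LYP-D3(BJ)/def2-SVP, in electronic energy in the gas phase, lowers the barrier, counted from the reactant at its lowest located minimum, by 7.3 kcal/mol. Going from B3LYP-D3(BJ)/def2-SVP to ωB97X-D/def2-TZVP//B3LYP-D3(BJ)/def2-SVP, in electronic energy in the gas phase, lowers the barrier, counted from the reactant at its lowest located minimum, by 6.6 kcal/mol.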